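On seeing `C/[C:8](=[CH:9]\N)C[C:7](=O)[CH2:3]O` next to `C[C:8]1([CH:9](N)[CH2:3]O)C[C:7]1=O`, the forecaster pictured a carbon shift coupled to a ring closure. What can anyone read off the drawings? The hydroxymethyl carbon C3 leaves the carbonyl carbon C7, where C3-C7 breaks. It arrives at C9, the alkene carbon that bears the amino group, where C3-C9 forms. C7 is joined to the methyl-bearing carbon C8, where C7-C8 forms, so C7, C8 and the methylene group between them close a ring of three carbons that keeps the carbonyl group. C8-C9 drops to a single bond.

How costly should this be? The forecaster reasoned that carbon migrates poorly in such a shift. It thought that the migrating centre would have to be bound weakly to its old and its new partner at once, across an awkward arrangement of four atoms. The forecaster judged the small carbonyl ring of the product to be very costly to build, and it inferred that the step should be strongly uphill. The transition state was expected to look like the product, lying late on the path. The old bond to C3 should then be stretched well beyond a normal bond, and the new bond to C3 was expected to be a little longer still. The forecaster thought the amino and hydroxyl groups would help somewhat, but it reasoned that this help would not make up for the cost of the ring. Its guessed barrier would therefore be high.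

What has to be known before anything else? The geometry of the saddle point, in which the reacting atoms form a ring of four atoms and which has a single imaginary frequency of 575i cm-1. For the bond being made to the migrating carbon, the optimised structure has a C3-C9 distance of 2.28 Å at the transition state. The forecast of 2.20 Å for C3-C9 was 0.08 Å too short, which counts as a hit. And the bond that C3 gives up? It starts with a C3-C7 distance of 1.52 Å at the reactant end of the path, and the saddle point shows a C3-C7 distance of 2.07 Å at the transition state. On this length, the forecast of 2.15 Å for C3-C7 was 0.08 Å too long, which counts as a hit. The ring-closing contact shows a C7-C8 distance of 1.53 Å, against a C7-C8 distance of 1.47 Å at the product end of the path.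

Lengths alone do not tell how far each bond has changed. One convention is needed for that: charges are IAO charges and bond orders are Wiberg bond orders in the IAO basis, at B3LYP-D3(BJ)/def2-SVP. By that count, C7-C8 has covered 82% of the way to its product bond order at the transition state, while C3-C7 has covered 59% of the way to its product bond order. For the remaining bond, C3-C9 has covered 31% of the way to its product bond order. On average the three forming and breaking bonds stand at 57% of their change in bond order. Where on the path does that place the saddle point? The blind forecast that the transition state would be late does not hold: the saddle point is central.

How high is it? The convention for the energies comes in here: the level is ωB97M-V/def2-TZVP//B3LYP-D3(BJ)/def2-SVP in the gas phase and the energies are given in electronic energy, unless something else is named; a barrier is counted from the minimum at the reactant end of the path. The two minima are separated by a 27.2 kcal/mol reaction energy in electronic energy between the minima at the two ends of the path at ωB97M-V/def2-TZVP//B3LYP-D3(BJ)/def2-SVP in the gas phase. The climb to the saddle point comes out as an 84.7 kcal/mol barrier in electronic energy above the minimum at the reactant end of the path at ωB97M-V/def2-TZVP//B3LYP-D3(BJ)/def2-SVP in the gas phase. Regarding that height, the blind forecast of 48.0 kcal/mol for the barrier in electronic energy above the minimum at the reactant end of the path at ωB97M-V/def2-TZVP//B3LYP-D3(BJ)/def2-SVP in the gas phase was 36.7 kcal/mol too low.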